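`C[C:2]#[N+:7][O-:3].FC(F)(F)[N:4]=[CH2:1]`

Which quantity goes along with the barrier when you change nothing but the group on C2? Start with the methyl member, and read the reaction off its drawing: `C[C:2]#[N+:7][O-:3].FC(F)(F)[N:4]=[CH2:1]>>C[C:2]1=[N:7][O:3][CH2:1][N:4]1C(F)(F)F`.

What do you see on the left? In the first molecule, C2 is joined to N7 by a triple bond. N7 carries a formal positive charge, and O3, bonded to N7, carries a formal negative charge. The second molecule has a double bond between N4 and C1, with a methylene end at C1 and a trifluoromethyl group on N4.

What has to happen to get to the right-hand side? Two bonds form, C2-N4 and O3-C1, and N4-C1 drops to a single bond. The link between C2 and N7 is drawn triple on the left and double on the right. The drawn product holds a ring of five atoms: C2, N7, O3, C1 and N4. Now count the reacting atoms at the transition state, and you have a ring of five atoms there too, in each of the four members.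

So what differs from member to member? Look at the first molecule in each: `CC#[N+][O-]` for the methyl member, `C#[N+][O-]` for the hydrogen member, `[O-][N+]#CCl` for the chloro member and `[O-][N+]#CBr` for the bromo member. The second molecule stays the same throughout, `C=NC(F)(F)F`.

Where does the change sit? Directly on C2, one end of the new bond C2-N4. The varied group stays on that carbon to the end of the reaction, as you can see in a product such as `FC(F)(F)[N:4]1[CH2:1][O:3][N:7]=[C:2]1Cl`, where C2 stands between N7 and N4 and still bears its chlorine. You can sort the members into two pairs by the atom attached to C2. The methyl and hydrogen members have carbon or hydrogen there, and the chloro and bromo members have a halogen.

How high is the climb in each pair? One convention comes first: what follows is electronic energy at ωB97M-V/def2-TZVP on geometries from B3LYP-D3(BJ)/def2-SVP in the gas phase wherever nothing else is named, with each barrier counted from the separated molecules. Take the pair with carbon or hydrogen on C2: the barrier in electronic energy above the separated molecules at ωB97M-V/def2-TZVP//B3LYP-D3(BJ)/def2-SVP in the gas phase for the hydrogen member, 11.9 kcal/mol, is higher than that for the methyl member, 7.8 kcal/mol. Now take the pair with a halogen on C2: the barrier in electronic energy above the separated molecules at ωB97M-V/def2-TZVP//B3LYP-D3(BJ)/def2-SVP in the gas phase for the bromo member, 8.5 kcal/mol, is higher than that for the chloro member, 7.0 kcal/mol. Over all four members the calculation spans a range of 4.9 kcal/mol between the lowest and the highest value of the barrier in electronic energy above the separated molecules at ωB97M-V/def2-TZVP//B3LYP-D3(BJ)/def2-SVP in the gas phase in the series.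

With those barriers in hand, you can go through the candidates one at a time. The first candidate is a length at the transition state. Look at the new bond on the varied carbon: in rising order of the length of C2-N4 at the transition state: the hydrogen member, 2.08 Å; the methyl member, 2.13 Å, and the bromo member, 2.14 Å, and the chloro member, 2.15 Å, about the same. What about the other new bond? At O3-C1 the optimised structures have an O3-C1 distance of 2.21 Å at the transition state of the hydrogen member and an O3-C1 distance of 2.09 Å at the transition state of the methyl member. Beside these stand an O3-C1 distance of 2.20 Å at the transition state of the chloro member and an O3-C1 distance of 2.17 Å at the transition state of the bromo member.

The next candidate is how far the bonds have come, and for that you need one more convention: by bond order is meant the Wiberg bond order in the IAO basis, at B3LYP-D3(BJ)/def2-SVP. Where on the path does the saddle point lie? The transition state is early in all four members. Now go through the pairs again, in the order you met them. On average the two forming bonds stand at 29% of their change in bond order at the transition state of the methyl member, and on average the two forming bonds stand at 28% of their change in bond order at the transition state of the hydrogen member. For the halogen pair, on average the two forming bonds stand at 25% of their change in bond order at the transition state of the chloro member, and on average the two forming bonds stand at 27% of their change in bond order at the transition state of the bromo member.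

Do the two new bonds share the change evenly? The computed structures give a synchronicity of 0.92 at the transition state of the methyl member and a synchronicity of 0.96 at the transition state of the hydrogen member. The halogen pair has a synchronicity of 0.98 at the transition state of the chloro member and a synchronicity of 0.98 at the transition state of the bromo member. Bond by bond, at the transition state of the methyl member, O3-C1 and C2-N4 are about equally far along, and C2-N4 and O3-C1 are about equally far along at the transition state of the hydrogen member. For the halogen pair, at the transition state of the chloro member, O3-C1 and C2-N4 are about equally far along, and O3-C1 and C2-N4 are about equally far along at the transition state of the bromo member.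

One candidate is left, and it concerns the two ends of the reaction and no point between them. Now the reaction energies. In rising order of the reaction energy in electronic energy between the separate, relaxed molecules of the two sides at ωB97M-V/def2-TZVP//B3LYP-D3(BJ)/def2-SVP in the gas phase: the chloro member, -51.2 kcal/mol; the bromo member, -48.0 kcal/mol; the methyl member, -45.3 kcal/mol; the hydrogen member, -44.0 kcal/mol. Does the reaction energy go along with the barrier here? Among the four members, in every pair except that of the methyl and bromo members, whose barriers lie close together, the lower barrier in electronic energy above the separated molecules at ωB97M-V/def2-TZVP//B3LYP-D3(BJ)/def2-SVP in the gas phase goes with the lower reaction energy between the separate, relaxed molecules of the two sides.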